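In `N#CC[C:8]#[N+:9][S-:5]` the carbon C8 carries a methylene group bearing a cyano group and is triply bonded to N9, which has a formal positive charge and is joined to the terminal sulfur S5, with its formal negative charge. In `C/[CH:7]=[N:4]/C` the carbon C7 carries a methyl group and a hydrogen and is doubly bonded to N4, which carries a methyl group of its own. The step as drawn is `N#CC[C:8]#[N+:9][S-:5].C/[CH:7]=[N:4]/C>>C[C@@H:7]1[C:8](CC#N)=[N:9][S:5][N:4]1C`. Two bonds form, C8-C7 and S5-N4. C7-N4 drops to a single bond, and C8-N9 is drawn triple on the left and double on the right. The product contains a five-membered ring. As drawn, from left to right, this step is a 1,3-dipolar cycloaddition of a nitrile sulfide to an imine. This way round is computed here as a rival to the other one; whether partners of these two kinds take it in an experiment is not said here. How high is the saddle point between these two partners? And what happens to that one number when the kind of energy behind it is changed? Barriers are counted from the separated molecules; unless something else is named they are given in electronic energy, in the gas phase, at ωB97M-V/def2-TZVP//B3LYP-D3(BJ)/def2-SVP. On this footing the calculation gives a barrier of 14.1 kcal/mol in electronic energy above the separated molecules at ωB97M-V/def2-TZVP//B3LYP-D3(BJ)/def2-SVP in the gas phase. Zero-point energy is the vibrational energy that a molecule retains even in its lowest vibrational state. With this term included, the step has a barrier of 15.1 kcal/mol in electronic energy with zero-point energy above the separated molecules at ωB97M-V/def2-TZVP//B3LYP-D3(BJ)/def2-SVP in the gas phase. Enthalpy is the next kind of energy, and here the step has a barrier of 14.5 kcal/mol in enthalpy above the separated molecules at ωB97M-V/def2-TZVP//B3LYP-D3(BJ)/def2-SVP in the gas phase. The same saddle point, taken in free energy, stands at a barrier of 27.2 kcal/mol in free energy (harmonic, 1 atm) above the separated molecules at ωB97M-V/def2-TZVP//B3LYP-D3(BJ)/def2-SVP in the gas phase. Going from electronic energy to free energy (harmonic, 1 atm) at B3LYP-D3(BJ)/def2-SVP in the gas phase raises the barrier, counted from the separated molecules, by 13.1 kcal/mol. A different treatment of the low modes leads to a barrier of 27.9 kcal/mol in free energy (low modes after Grimme, 1 atm) above the separated molecules at ωB97M-V/def2-TZVP//B3LYP-D3(BJ)/def2-SVP in the gas phase. The standard state is the remaining choice, and a change of it leads to a barrier of 25.3 kcal/mol in free energy (harmonic, 1 M) above the separated molecules at ωB97M-V/def2-TZVP//B3LYP-D3(BJ)/def2-SVP in the gas phase. With both the low-mode treatment and that standard state, the saddle point stands at a barrier of 26.0 kcal/mol in free energy (low modes after Grimme, 1 M) above the separated molecules at ωB97M-V/def2-TZVP//B3LYP-D3(BJ)/def2-SVP in the gas phase. Where does the step lead? The step has a reaction energy in electronic energy between the minima at the two ends of the path at B3LYP-D3(BJ)/def2-SVP in the gas phase that comes to -22.3 kcal/mol. The calculation gives a reaction energy in electronic energy between the minima at the two ends of the path at ωB97M-V/def2-TZVP//B3LYP-D3(BJ)/def2-SVP in the gas phase that comes to -35.1 kcal/mol.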